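Look first at what the drawing gives you. The reactant is `CN/N=C\N`, and with its labels it is `C[NH:3]/[N:5]=[CH:2]\[NH2:9]`. N3 carries a methyl group and the hydrogen H3. N3 is bonded to N5, N5 is doubly bonded to C2, and C2 carries the amino group N9. Now look at the products, `[CH-:2]=[N+:5]=[N:3]C` and `[NH3:9]`. What has to happen? The hydrogen H3 must leave N3, so N3-H3 breaks. It must land on the amino nitrogen, so N9-H3 forms. And the amino group must leave the carbon, so N9-C2 breaks. What remains is a chain of three atoms, drawn with a positive formal charge on N5 and a negative one on C2. The atoms N3, N5, C2, N9 and H3 form a ring of five atoms at the transition state.

What would you say with nothing but these drawings? A forecaster who saw only the structures tried it. The forecaster reasoned that the charged fragment left behind gets only weak support from its methyl group. It reasoned that the departing amino group is a poor leaving group and has no help from a surrounding medium. The reaction should therefore cost energy, and the climb was expected to be high. The forecaster argued that such a costly path would put the transition state close to the products, so it should be late. On timing, the forecaster thought that N9-C2 would change before N9-H3. It reasoned that the charges developing on C2 and N5 would be what lets N3 give up H3. The passage was therefore expected to run in two stages through one transition state.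

Now walk along the computed path. Two conventions before you start: unless something else is named, an energy here is an electronic energy at B3LYP-D3(BJ)/def2-SVP in the gas phase, and a barrier is counted from the minimum at the reactant end of the path. Also, the bond orders are of Wiberg's kind, in the IAO basis and the charges are IAO charges.

Where is the hydrogen in the middle of the stretch? Keep your eye on H3 between its two nitrogens, and on the carbon end of the amino group: at 50% of the stretch of the path in which the bonds change the electronic energy at B3LYP-D3(BJ)/def2-SVP in the gas phase is 41.0 kcal/mol above the minimum at the reactant end of the path, with N9-H3 at 1.12 Å (bond order 0.64), N9-C2 at 1.49 Å (0.91), N3-H3 at 1.65 Å (0.25). Read the three bond orders against one another yourself.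

Which bonds move as a pair? Along the path N3-H3 and N9-H3 change together. As to the sequence, the blind forecast that N9-C2 would change before N9-H3 along the path does not hold: along the path N9-C2 lags behind N9-H3.

Where does the top of the path lie? The transition state comes at 85% of the stretch of the path in which the bonds change. On its position, the blind forecast that the transition state would be late holds: judged by how far the bond changes have come, the transition state is late.

How high is it? The calculation finds a barrier of 54.4 kcal/mol in electronic energy above the minimum at the reactant end of the path at B3LYP-D3(BJ)/def2-SVP in the gas phase. With the energy taken again on the same geometry, the result is a barrier of 59.3 kcal/mol in electronic energy above the minimum at the reactant end of the path at ωB97M-V/def2-TZVP//B3LYP-D3(BJ)/def2-SVP in the gas phase. The blind forecast of 45.0 kcal/mol for the barrier in electronic energy above the minimum at the reactant end of the path at B3LYP-D3(BJ)/def2-SVP in the gas phase was 9.4 kcal/mol too low.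

What about the overall shape of the passage? The blind forecast that the path would run in two stages holds: the path runs in two stages through a single transition state, with no minimum between them.

Go on now beyond the top, almost to the end of the stretch, and look at the distance between the amino nitrogen and the carbon it came from: at 98% of the stretch of the path in which the bonds change the electronic energy at B3LYP-D3(BJ)/def2-SVP in the gas phase is 52.6 kcal/mol above the minimum at the reactant end of the path, with N9-H3 at 1.02 Å (bond order 0.90), N9-C2 at 2.34 Å (0.16), N3-H3 at 2.27 Å (0.03).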